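Here is the step on our board, `C[N+:6](=[CH2:5])[N-:4]C(=O)C(F)(F)F.Clc1cccc([C:9]#[CH:2])c1>>C[N:6]1[CH2:5][CH:2]=[C:9](c2cccc(Cl)c2)[N:4]1C(=O)C(F)(F)F`, and we begin with what sits on the reacting atoms. N4 carries the formal negative charge and the trifluoroacetyl group. Its neighbour N6 carries the formal positive charge and a methyl group, and N6 is double-bonded to the methylene carbon C5. In the other molecule, C9 bears the chlorophenyl ring, with the chlorine meta to the triple bond, while C2 is the terminal carbon and keeps its hydrogen. Reading across the arrow, C5-C2 forms and N4-C9 forms. C5-N6 drops to a single bond and C2-C9 drops to a double bond. The drawn product holds a five-membered ring with two neighbouring nitrogens.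

The step drawn here, read from left to right, is a 1,3-dipolar cycloaddition of an azomethine imine to an alkyne.

The forecaster reasoned that the trifluoroacetyl group would pull electron density out of the dipole. The forecaster expected that stabilised dipole to be less reactive and to raise the barrier. The forecaster thought that trading two pi bonds for two sigma bonds should release energy. The forecaster argued that the conjugation lost on closing the ring should trim that release.

How high is the climb, and from where do we count it? Unless something else is named, barriers are counted from the separated molecules and given in electronic energy, in the gas phase, at ωB97M-V/def2-TZVP//B3LYP-D3(BJ)/def2-SVP. The calculation finds a 12.2 kcal/mol barrier above the separated molecules, in electronic energy at ωB97M-V/def2-TZVP//B3LYP-D3(BJ)/def2-SVP in the gas phase. The blind forecast of 18.0 kcal/mol for the barrier in electronic energy above the separated molecules at ωB97M-V/def2-TZVP//B3LYP-D3(BJ)/def2-SVP in the gas phase came out 5.8 kcal/mol too high.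

The two partners also form a complex, and that minimum is a second place to start. The same saddle point then stands as a 16.7 kcal/mol barrier above the complex of the two partners, in electronic energy at ωB97M-V/def2-TZVP//B3LYP-D3(BJ)/def2-SVP in the gas phase.

We can put the question of the two zeros to the level that made the geometries. Counted from the complex of the two partners the barrier in electronic energy at B3LYP-D3(BJ)/def2-SVP in the gas phase is 8.0 kcal/mol higher than counted from the separated molecules. Keep basis-set superposition in mind: with a double-zeta basis, partners that sit close use each other's basis functions, so the complex and the saddle point both come out a few kcal/mol too low relative to the separated molecules.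

Now we hold the geometries still and vary the level. With the saddle point and the minima on both sides kept as optimised at B3LYP-D3(BJ)/def2-SVP, the barrier in electronic energy above the separated molecules in the gas phase comes to 4.6 kcal/mol at B3LYP-D3(BJ)/def2-SVP, 13.1 kcal/mol at M06-2X/def2-TZVP, 9.1 kcal/mol at ωB97X-D/def2-SVP, 12.8 kcal/mol at ωB97X-D/def2-TZVP and 12.2 kcal/mol at ωB97M-V/def2-TZVP. Taking the shifts one at a time, in electronic energy in the gas phase, the change from B3LYP-D3(BJ)/def2-SVP to ωB97X-D/def2-SVP//B3LYP-D3(BJ)/def2-SVP raises the barrier, counted from the separated molecules, by 4.5 kcal/mol. Next, in electronic energy in the gas phase, the change from B3LYP-D3(BJ)/def2-SVP to ωB97X-D/def2-TZVP//B3LYP-D3(BJ)/def2-SVP raises the barrier, counted from the separated molecules, by 8.2 kcal/mol. And in electronic energy in the gas phase, the change from B3LYP-D3(BJ)/def2-SVP to M06-2X/def2-TZVP//B3LYP-D3(BJ)/def2-SVP raises the barrier, counted from the separated molecules, by 8.5 kcal/mol.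

Last we ask what a surrounding continuum does to the climb. At B3LYP-D3(BJ)/def2-SVP, in electronic energy, a conductor-like polarizable continuum model of acetonitrile in place of the gas phase raises the barrier, counted from the separated molecules, by 1.9 kcal/mol, and at B3LYP-D3(BJ)/def2-SVP, in electronic energy, the SMD (solvation model based on density) continuum model of acetonitrile in place of the gas phase raises the barrier, counted from the separated molecules, by 1.1 kcal/mol. At B3LYP-D3(BJ)/def2-SVP, in electronic energy, a conductor-like polarizable continuum model of toluene in place of the gas phase raises the barrier, counted from the separated molecules, by 1.2 kcal/mol, and at B3LYP-D3(BJ)/def2-SVP, in electronic energy, the SMD (solvation model based on density) continuum model of toluene in place of the gas phase moves the barrier, counted from the separated molecules, by 0.7 kcal/mol: the two values count as about the same.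

Where does the step lead? The path ends with a reaction energy of -49.0 kcal/mol between the minima at the two ends of the path, in electronic energy at ωB97M-V/def2-TZVP//B3LYP-D3(BJ)/def2-SVP in the gas phase. The geometry's own level has a reaction energy of -47.2 kcal/mol between the minima at the two ends of the path, in electronic energy at B3LYP-D3(BJ)/def2-SVP in the gas phase. The free molecules show a reaction energy of -58.6 kcal/mol between the separate, relaxed molecules of the two sides, in electronic energy at ωB97M-V/def2-TZVP//B3LYP-D3(BJ)/def2-SVP in the gas phase. The blind forecast of -48.0 kcal/mol for the reaction energy in electronic energy between the separate, relaxed molecules of the two sides at ωB97M-V/def2-TZVP//B3LYP-D3(BJ)/def2-SVP in the gas phase came out 10.6 kcal/mol too high.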